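Note to self on the methyl shift in `[H]/[N:2]=[C:8](\[CH:5]=[C:6]=C)[CH3:3]`, which gives `C=[C-:6][C@@H:5]([C:8]#[NH+:2])[CH3:3]`. On seeing the two structures, the forecaster thought of a shift of the methyl carbon C3 from the imine carbon C8 to its neighbour C5. What the drawings show on their own is short. C3-C8 breaks and C3-C5 forms. C3, C5 and C8 are the three ring atoms at the transition state. The reactant carries no formal charge. The product is drawn with a positive nitrogen N2 and a negative carbon C6.

Now the reasoning toward the guesses. The forecaster reasoned that a charge-separated product should be strongly destabilised with no medium around it. It expected the product to sit high above the neutral, conjugated reactant. The forecaster argued that the receiving carbon would have no empty orbital to take up the migrating group. It reasoned that such a shift would have four-electron character and should be very costly in itself. The barrier was expected to lie some distance above the product's energy.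

On the look of the transition state, the forecaster inferred that a step this endothermic should have a product-like saddle point. The methyl group should then be nearer to C5, and the old bond to C8 should be largely broken. The forecaster pictured a bridged three-membered arrangement in which both partial bonds would be long. It thought that the end at C8 and N2 would be a reasonably good site to leave from, which should favour the longer distance on the C8 side. The forecaster also thought that the charge growing on C6 would be poorly stabilised, which should keep the energy up.

The energies are electronic energies at B3LYP-D3/TZVP in the gas phase, each side as the set optimised it: the energies and the saddle point come from the RGD1 data set, which assigned the saddle point to this reaction with a trained classifier and reports no path followed from it at a DFT level. Ours are the bond orders (Wiberg, IAO basis) and the IAO charges, at B3LYP-D3(BJ)/def2-SVP on the set's geometries.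

Geometry comes ahead of the energies in these notes. For the new bond, the optimised saddle point has C3-C5 at 1.85 Å at the transition state. The forecast of 1.85 Å for C3-C5 came out exactly right, which counts as a hit. The old bond is next, and the same structure shows C3-C8 at 2.10 Å. For this second distance, the forecast of 2.20 Å for C3-C8 came out 0.10 Å too long, which counts as a hit.

The bond orders belong beside these lengths. They come out as a bond order of 0.56 for C3-C5 and a bond order of 0.30 for C3-C8. As shares of each bond's change between the reactant and the product: C3-C5 has made 57% of its change in bond order, and C3-C8 has made 72% of its change in bond order. For the pair, the two forming and breaking bonds have made 64% of their change in bond order on average. On where the saddle point sits between the two sides: the blind forecast that the transition state would be late holds: the transition state is late.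

The two neighbouring bonds that only change their order are worth writing down as well. The calculation finds a bond order of 1.18 for C5-C6 at the transition state and a bond order of 2.21 for C8-N2.

Energies to close the notes. Between the reactant and the product there is a reaction energy that comes to 57.6 kcal/mol. For the way back I note a 39.3 kcal/mol reverse barrier above the product. The forward climb is a barrier above the reactant that comes to 96.9 kcal/mol. Against that number, the blind forecast of 98.0 kcal/mol for the barrier came out 1.1 kcal/mol too high, which counts as a hit.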